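Read from left to right, `CCC(=O)[N-:3][N+:1](C)=[CH2:7].COC(=O)[CH:5]=[CH2:8]>>CCC(=O)[N:3]1[N:1](C)[CH2:7][C@H:5](C(=O)OC)[CH2:8]1` calls for two new bonds, C7-C5 and N3-C8. C7-N1 drops to a single bond, and C5-C8 drops to a single bond.

On the left, N3 bears the formal negative charge and the acyl group. N1 bears the formal positive charge and a methyl group, and C7 is the methylene end attached to it. The alkene carries the methoxycarbonyl group on C5, and C8 is its methylene end. On the right no formal charge remains, and N3, N1, C7, C5 and C8 make up a five-membered ring. As drawn, from left to right, this step is a 1,3-dipolar cycloaddition of an azomethine imine to an alkene.

Where do the structures behind the energies come from? The saddle point, exo in shape and with the ester carbonyl group s-cis to the alkene's double bond, and the minima on both sides were optimised at B3LYP-D3(BJ)/def2-SVP. Every other level in this text is a single point on those structures. That leaves the questions. How high is the saddle point at the level of the geometry? What do the two single points give for it? How far does each lie from the geometry's own level?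

Take the first question. The setting, unless another is named: electronic energy, B3LYP-D3(BJ)/def2-SVP, the gas phase, with a barrier measured from the separated molecules. The calculation finds a 1.5 kcal/mol barrier at B3LYP-D3(BJ)/def2-SVP in the gas phase, in electronic energy, above the separated molecules for this step.

What happens when the count starts from the complex of the two molecules? From that complex, the saddle point has a 4.7 kcal/mol barrier at B3LYP-D3(BJ)/def2-SVP in the gas phase, in electronic energy, above the complex of the two partners. Counted from the complex of the two partners the barrier in electronic energy at B3LYP-D3(BJ)/def2-SVP in the gas phase is 3.2 kcal/mol higher than counted from the separated molecules. Keep basis-set superposition in mind: with a double-zeta basis, partners that sit close use each other's basis functions, so the complex and the saddle point both come out a few kcal/mol too low relative to the separated molecules.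

What do the single points make of the saddle point? The first of them yields a 6.7 kcal/mol barrier at M06-2X/def2-TZVP//B3LYP-D3(BJ)/def2-SVP in the gas phase, in electronic energy, above the separated molecules. The second comes out with a 6.3 kcal/mol barrier at ωB97M-V/def2-TZVP//B3LYP-D3(BJ)/def2-SVP in the gas phase, in electronic energy, above the separated molecules.

What separates the two sides of the step, the open-chain pair and the ring? The level of the geometry has a -47.1 kcal/mol reaction energy at B3LYP-D3(BJ)/def2-SVP in the gas phase, in electronic energy, between the separate, relaxed molecules of the two sides. The first single point has a -46.5 kcal/mol reaction energy at M06-2X/def2-TZVP//B3LYP-D3(BJ)/def2-SVP in the gas phase, in electronic energy, between the separate, relaxed molecules of the two sides. The second has a -48.9 kcal/mol reaction energy at ωB97M-V/def2-TZVP//B3LYP-D3(BJ)/def2-SVP in the gas phase, in electronic energy, between the separate, relaxed molecules of the two sides.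

How far, then, does each single point stand from the geometry's own level for the barrier? Taking the levels in the same order, set against B3LYP-D3(BJ)/def2-SVP, M06-2X/def2-TZVP//B3LYP-D3(BJ)/def2-SVP raises the barrier, counted from the separated molecules, by 5.2 kcal/mol; both barriers are in electronic energy in the gas phase. For the second single point, set against B3LYP-D3(BJ)/def2-SVP, ωB97M-V/def2-TZVP//B3LYP-D3(BJ)/def2-SVP raises the barrier, counted from the separated molecules, by 4.8 kcal/mol; both barriers are in electronic energy in the gas phase.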